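`[H]/[N:5]=[CH:6]/[O:4][CH2:7]C=O`

The reacting atoms of this rearrangement are four, and at the transition state they close a ring: the oxygen O4, the carbon C6, the nitrogen N5 and the methylene carbon C7. The reactant is `[H]/[N:5]=[CH:6]/[O:4][CH2:7]C=O`. In it C6 carries one hydrogen, is doubly bonded to N5 and singly bonded to O4. O4 in turn holds the methylene carbon C7, and C7 bears the aldehyde group, which appears unaltered on both sides of the equation. The product is `O=C[CH2:7][NH:5][CH:6]=[O:4]`. Here C7 sits on N5, and C6 is drawn with a double bond to O4.

Read off the two drawings, the change is a shift of the methylene carbon across the three-atom unit made of O4, C6 and N5. N5-C7 forms. O4-C7 breaks. C6-O4 rises to a double bond, and N5-C6 drops to a single bond. N5 keeps its hydrogen throughout, so no bond to hydrogen takes part.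

The drawings leave several matters open, and they are taken here as questions only. Do the departure of C7 from O4 and its arrival at N5 run side by side, or one after the other? Where in the course of these changes does the energy reach its top? How high is that top, and how much does the answer depend on the method used for the energy?

Two conventions are needed for what comes next. For the energies, energies are given in electronic energy at B3LYP-D3(BJ)/def2-SVP in the gas phase, unless something else is named, and a barrier is counted from the minimum at the reactant end of the path. For the bonds, by bond order is meant the Wiberg bond order in the IAO basis, by charge the IAO charge.

The path is followed from the reactant end. The thing to look at near the start of the bond changes is the methylene carbon and its distances to the two heteroatoms. The calculation places it as follows: 4% into the stretch of the path in which the bonds change, the electronic energy at B3LYP-D3(BJ)/def2-SVP in the gas phase stands at 19.1 kcal/mol above the minimum at the reactant end of the path; N5-C7 is 2.44 Å long (bond order 0.03), O4-C7 is 1.62 Å long (0.84).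

The next matter is the position of the top of the profile. According to the calculation, the transition state comes at 52% of the stretch of the path in which the bonds change. The climb to it comes out as a barrier of 49.7 kcal/mol in electronic energy above the minimum at the reactant end of the path at B3LYP-D3(BJ)/def2-SVP in the gas phase. A single-point energy on the same geometries gives a barrier of 54.7 kcal/mol in electronic energy above the minimum at the reactant end of the path at ωB97M-V/def2-TZVP//B3LYP-D3(BJ)/def2-SVP in the gas phase. Nothing on rates is derived in this discussion.

Beyond the top, the same two distances from C7 are again the thing to inspect, now on the product side of the profile. There the calculation finds that 76% into the stretch of the path in which the bonds change, the electronic energy at B3LYP-D3(BJ)/def2-SVP in the gas phase stands at 36.4 kcal/mol above the minimum at the reactant end of the path; N5-C7 is 1.91 Å long (bond order 0.71), O4-C7 is 2.29 Å long (0.10).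

There remains the question of sequence between the two bonds to the methylene carbon. The calculation locates a midpoint for each: O4-C7 is half changed at 43% of the stretch of the path in which the bonds change, and N5-C7 is half changed at 61% of that stretch. On the sequence itself the calculation is explicit: along the path O4-C7 changes before N5-C7.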